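The path starts at the reactant end, where two separate molecules stand, `[CH2:4]=[N+:6]=[N-:1]` and `C[C:3]#[C:5]CC#N`. In `[CH2:4]=[N+:6]=[N-:1]` three atoms form a chain: the carbon C4, which carries two hydrogens, is joined to the central nitrogen N6, and N6 is joined to the terminal nitrogen N1. As drawn, N6 carries a positive formal charge and N1 a negative one. In `C[C:3]#[C:5]CC#N` a carbon-carbon triple bond joins C3 and C5. C3 bears a methyl group, and C5 bears a methylene group that ends in the cyano group.

The whole step is drawn as `[CH2:4]=[N+:6]=[N-:1].C[C:3]#[C:5]CC#N>>C[C:3]1=[C:5](CC#N)[CH2:4][N:6]=[N:1]1`. The step drawn here, read from left to right, is a 1,3-dipolar cycloaddition of a diazo compound to an alkyne.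

On the right of the arrow, the atoms C3, C5, C4, N6 and N1 make up a ring of five atoms. Reading round it, C3 is joined to C5, C5 to C4, C4 to N6, N6 to N1, and N1 back to C3. Two bonds form: C4-C5 and N1-C3. Each carbon of the triple bond gains one new neighbour, C3 taking N1 and C5 taking C4. In the ring as drawn, C5-C3 and N6-N1 are double bonds and C4-N6 is a single bond. The methyl group stays on C3, and the methylene group with its cyano group stays on C5. Three things are open: where the transition state lies, how high the barrier is, and what the reaction energy comes to.

Unless something else is named, an energy here is an electronic energy at B3LYP-D3(BJ)/def2-SVP in the gas phase and a barrier is counted from the complex of the two partners. The charges are IAO charges and the bond orders are of Wiberg's kind, in the IAO basis. The atoms to watch are the pairs C4 with C5 and N1 with C3. At 1% of the stretch of the path in which the bonds change, the electronic energy at B3LYP-D3(BJ)/def2-SVP in the gas phase is 10.7 kcal/mol above the complex of the two partners, with C4-C5 at 2.64 Å (bond order 0.06), N1-C3 at 2.64 Å (0.05).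

Along the path the bonds change in one stage. Where along that stretch does the transition state lie? The transition state is reached at 31% of the stretch of the path in which the bonds change.

Is that point early or late? Early or late is judged here by the bond orders: on average the two forming bonds have come 26% of their way at the transition state (early under 40%, late over 60%), which makes it early; the place on the way, in per cent of the stretch, is a second measure.

How high is the barrier there? The climb comes out as an 18.9 kcal/mol barrier in electronic energy above the complex of the two partners at B3LYP-D3(BJ)/def2-SVP in the gas phase. Beside it stands a 20.9 kcal/mol barrier in electronic energy above the complex of the two partners at ωB97M-V/def2-TZVP//B3LYP-D3(BJ)/def2-SVP in the gas phase.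

For the pairs C4 with C5 and N1 with C3, at 31% of the stretch of the path in which the bonds change, the electronic energy at B3LYP-D3(BJ)/def2-SVP in the gas phase is 18.9 kcal/mol above the complex of the two partners, with C4-C5 at 2.24 Å (bond order 0.31), N1-C3 at 2.35 Å (0.24).

From the point at 31% of that stretch the energy has 67.9 kcal/mol yet to fall to the minimum at the product end of the path. The calculation gives a reaction energy that comes to -49.0 kcal/mol in electronic energy between the minima at the two ends of the path at B3LYP-D3(BJ)/def2-SVP in the gas phase.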